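Study note on one step, reaction as drawn: `COC(=O)C[N+:1](=[CH2:2])[O-:9].CNC(=O)[CH:5]=[CH2:7]>>CNC(=O)[C@H:5]1[O:9][N:1](CC(=O)OC)[CH2:2][CH2:7]1`. Looking at these structures, the forecaster thought of a dipole with two reactive ends, the methylene carbon C2 and the oxygen O9. As drawn, from left to right, this step is a 1,3-dipolar cycloaddition of a nitrone to an alkene. Partner A is `[CH2:2]=[N+:1]([O-:9])CC(=O)OC`, which bears N1, C2 and O9, and partner B is `[CH2:7]=[CH:5]C(=O)NC`, which bears C5 and C7.

What the drawing says: N1 carries a side chain with a methyl ester at its end, C2 is a bare methylene, and O9 sits on N1 with a formal negative charge against the formal positive charge on N1. On the other partner, C5 bears the methylcarbamoyl group and C7 is the bare terminal methylene. Two bonds form, C2-C7 and O9-C5, and a five-membered ring closes, made of C5, O9, N1, C2 and C7. C2-N1 drops to a single bond, and C7-C5 drops to a single bond. The side chain on N1 and the amide group on C5 come through the step as they were drawn.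

The forecaster reasoned that the ester side chain on N1 should lower the highest occupied orbital of the dipole. That should make partner A a poorer nucleophile than a simple alkyl nitrone would be. The forecaster judged both partners to be electron-poor, so orbital matching should be only moderate. The forecaster inferred its barrier from that moderate matching.

The forecaster mistook C2 for the nucleophilic end, which in a nitrone is the oxygen, and pictured C2 attacking C7, the more electrophilic alkene carbon. On that premise, it thought C2-C7 would carry the main nucleophile-electrophile interaction. The forecaster expected C2-C7 to be the shorter forming bond at the transition state. The forecaster reasoned that O9-C5 would stay the longer one, with oxygen the more electronegative end and C5 the less electrophilic carbon. The forecaster concluded that the transition state would lie early, with both forming bonds still long and the ring still open.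

Now the calculation. At its transition state the reacting atoms form a ring of five atoms, in an exo arrangement, with the amide carbonyl group s-cis to the reacting double bond beside it. The path has a single stage. The optimised saddle point has C2-C7 measuring 2.08 Å at the transition state. The forecast of 2.22 Å for C2-C7 came out 0.14 Å too long, which counts as a hit. The other forming bond shows O9-C5 measuring 2.26 Å. The forecast of 2.40 Å for O9-C5 came out 0.14 Å too long, which counts as a hit. For scale, the product has C2-C7 measuring 1.53 Å at the product end of the path and O9-C5 measuring 1.44 Å.

How far have the bonds come at that point? The charges are IAO charges and the bond orders are of Wiberg's kind, in the IAO basis, at B3LYP-D3(BJ)/def2-SVP. The forming bonds have C2-C7 with a bond order of 0.44 at the transition state and O9-C5 with a bond order of 0.28. The bonds inside the partners come with C2-N1 with a bond order of 1.34, C7-C5 with a bond order of 1.51 and N1-O9 with a bond order of 1.23. C2-C7 stands at 43% of its change in bond order, and O9-C5 stands at 29% of its change in bond order. On average the two forming bonds stand at 36% of their change in bond order, and the calculation adds a synchronicity of 0.80 at the transition state. The blind forecast that the transition state would be early holds: this is an early transition state.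

Next, where the charge sits. Partner A has given up 0.03 e of charge at the transition state, and partner B has taken up 0.03 e of charge at the transition state. The oxygen O9 carries a charge of -0.54 e on O9 at the reactant end of the path, then a charge of -0.45 e on O9 at the transition state. The methylene carbon C2 carries a charge of -0.24 e on C2 at the reactant end of the path, then a charge of -0.18 e on C2 at the transition state. Across the new carbon-carbon contact, C7 carries a charge of -0.26 e on C7 at the reactant end of the path, then a charge of -0.29 e on C7 at the transition state.

Frontier orbitals come next, with the HOMO of partner A at -6.1 eV at B3LYP-D3(BJ)/def2-SVP and the LUMO of partner A at -0.7 eV at B3LYP-D3(BJ)/def2-SVP. Partner B brings the HOMO of partner B at -6.9 eV at B3LYP-D3(BJ)/def2-SVP and the LUMO of partner B at -1.0 eV at B3LYP-D3(BJ)/def2-SVP. The gap from the HOMO of partner B to the LUMO of partner A at B3LYP-D3(BJ)/def2-SVP, 6.2 eV, is larger than the gap from the HOMO of partner A to the LUMO of partner B at B3LYP-D3(BJ)/def2-SVP, 5.1 eV.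

Now the energies. The level is ωB97M-V/def2-TZVP//B3LYP-D3(BJ)/def2-SVP in the gas phase, the energies are given in electronic energy and a barrier is counted from the complex of the two partners, unless something else is named. Pulling the partners into their geometries at the saddle point has a price: the electronic distortion energy of partner B at B3LYP-D3(BJ)/def2-SVP in the gas phase, 7.1 kcal/mol, is smaller than that of partner A, 13.6 kcal/mol. Against that price stands an electronic interaction energy of -20.5 kcal/mol between the two distorted partners at the transition state at B3LYP-D3(BJ)/def2-SVP in the gas phase. Over the whole step the calculation gives a reaction energy of -33.5 kcal/mol at ωB97M-V/def2-TZVP//B3LYP-D3(BJ)/def2-SVP in the gas phase, in electronic energy, between the minima at the two ends of the path. The climb to the saddle point comes out as a 12.7 kcal/mol barrier at ωB97M-V/def2-TZVP//B3LYP-D3(BJ)/def2-SVP in the gas phase, in electronic energy, above the complex of the two partners. The blind forecast of 13.5 kcal/mol for the barrier in electronic energy above the complex of the two partners at ωB97M-V/def2-TZVP//B3LYP-D3(BJ)/def2-SVP in the gas phase came out 0.8 kcal/mol too high, which counts as a hit.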